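The tert-butoxy member: `CC(C)(C)O[C@:6]1(C)[CH:8]=[CH:2][CH2:5]1>>CC(C)(C)O/[C:6](C)=[CH:8]/[CH:2]=[CH2:5]`

The isobutyl member: `CC(C)C[C@@:6]1(C)[CH:8]=[CH:2][CH2:5]1>>CC(C)C/[C:6](C)=[CH:8]/[CH:2]=[CH2:5]`

One class holds both reactions shown: taken from left to right as drawn, either one is an electrocyclic ring opening of a cyclobutene.

One change between the two structures: the group on C6, which is a tert-butoxy group in the tert-butoxy member, attached through its oxygen, and an isobutyl group in the isobutyl member, attached through its methylene carbon. The left-hand side of each reaction is a substituted cyclobutene, with a four-membered carbon ring. Its ring atoms are C6, C8, C2 and C5, and its ring double bond is C8-C2. The right-hand side of each reaction is an open-chain diene with no ring, and C5 is now a methylene end. The bond changes are the same for both members. C6-C5 breaks. C6-C8 rises to a double bond. C2-C5 rises to a double bond. C8-C2 drops to a single bond. The changed group sits directly on an atom whose bonds change, on both sides of both reactions. On the left-hand side, its carbon C6 is one end of the C6-C5 bond. On the right-hand side, the same carbon is one end of the C6-C8 double bond.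

The structures of reactants and products were optimised once, in the gas phase, and both media use them; right-hand side less left-hand side, taken between the reactant and the product, each at its lowest located minimum: that is either member's reaction energy; reaction energies are ranked with their signs, the more negative being the lower, and not ranked at 1.0 kcal/mol or less apart; only the medium changes; the reaction energies stay electronic and at B3LYP-D3(BJ)/def2-SVP.

Taken in the gas phase, the reaction energy is -17.7 kcal/mol in the tert-butoxy member's case and -15.1 kcal/mol in the isobutyl member's: a difference of 2.6 kcal/mol, and the tert-butoxy member lies lower.

In a conductor-like polarizable continuum model of toluene the tert-butoxy member shows a reaction energy of -18.3 kcal/mol, the isobutyl member one of -15.6 kcal/mol; the difference comes to 2.7 kcal/mol, and the lower value belongs to the tert-butoxy member.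

The isobutyl member's reaction energy less the tert-butoxy member's equals the energy of an exchange on paper, in which the isobutyl member's reaction runs forwards and the tert-butoxy member's backwards.

The tert-butoxy member's reaction energy shifts by -0.6 kcal/mol between the gas phase and the conductor-like model of toluene; the isobutyl member's shifts by -0.5 kcal/mol; with its sign, the difference is +2.6 kcal/mol before and +2.7 kcal/mol after the change, 0.1 kcal/mol apart.

The count for this class covers 177 pairs built from 120 reactions: one reaction energy shifts by 0.4 kcal/mol and a pair's difference by 0.2 kcal/mol (median sizes); in eight pairs out of ten the difference changes by 0.4 kcal/mol at most; ranking is possible in the gas phase for 114 pairs: in the conductor-like model of toluene the ranking comes out the same in 108, opposite in none, too close to call in 6; this pair was itself counted for the class.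

For a pair of the class that was not counted, the difference in the gas phase is kept as the estimate in the conductor-like model of toluene, with 0.4 kcal/mol either way covering eight cases out of ten; the ranking is kept in 108 of 114 ranked pairs; one reaction energy alone shifts by 0.4 kcal/mol in the median, at least double the 0.2 kcal/mol of a difference; what is measured is the change of medium, not the error of the continuum model.

Carried over unchanged, this pair's difference would be off by 0.1 kcal/mol, within the 0.4 kcal/mol allowed; the tert-butoxy member stays the lower member, in the gas phase and in the conductor-like model of toluene.

How often such an estimate holds was counted on some computed cases of the class; for further cases it may hold less often.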